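Which bonds have to be made and which broken? In `CC(/C=N\O)=[N+:6]=[CH-:8].[H][H]>>CC(/C=N\O)=[N:6]\[CH3:8]` the carbon C8 takes up both atoms of the hydrogen molecule. C8-Ha forms, C8-Hb forms, and Ha-Hb breaks. As drawn, C8 in `CC(/C=N\O)=[N+:6]=[CH-:8]` carries a formal negative charge and its neighbour N6 a formal positive one; in `CC(/C=N\O)=[N:6]\[CH3:8]` both charges are gone and C8 has become a methyl carbon on N6. At the saddle point the reacting atoms C8, Ha and Hb form a ring of three atoms.

What has to be known before any height can be quoted? A barrier is a number at some level, counted from some starting point, and both must be named. For what comes next, the level is B3LYP-D3(BJ)/def2-SVP in the gas phase and the energies are given in electronic energy, unless something else is named; a barrier is counted from the separated molecules. The saddle point and the minima on both sides were optimised there, and every other level is a single point on those structures.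

How high is the climb at the geometry's own level? The calculation gives a barrier of 13.5 kcal/mol in electronic energy above the separated molecules at B3LYP-D3(BJ)/def2-SVP in the gas phase.

What does the same functional give once its dispersion term is left out? The calculation gives a barrier of 15.5 kcal/mol in electronic energy above the separated molecules at B3LYP/def2-SVP//B3LYP-D3(BJ)/def2-SVP in the gas phase. As for the term itself, at B3LYP-D3(BJ)/def2-SVP, in electronic energy, the D3(BJ) dispersion term lowers the barrier, counted from the separated molecules, by 2.0 kcal/mol.

Does the number stay put when both the functional and the basis set are changed? With the next functional the calculation gives a barrier of 21.8 kcal/mol in electronic energy above the separated molecules at M06-2X/def2-TZVP//B3LYP-D3(BJ)/def2-SVP in the gas phase. Against the geometry's own level, going from B3LYP-D3(BJ)/def2-SVP to M06-2X/def2-TZVP//B3LYP-D3(BJ)/def2-SVP, in electronic energy in the gas phase, raises the barrier, counted from the separated molecules, by 8.3 kcal/mol.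

And the remaining functional, in the same basis set? There the calculation gives a barrier of 18.9 kcal/mol in electronic energy above the separated molecules at ωB97M-V/def2-TZVP//B3LYP-D3(BJ)/def2-SVP in the gas phase. How does that stand against the starting value? By the calculation, going from B3LYP-D3(BJ)/def2-SVP to ωB97M-V/def2-TZVP//B3LYP-D3(BJ)/def2-SVP, in electronic energy in the gas phase, raises the barrier, counted from the separated molecules, by 5.4 kcal/mol.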